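`CC/[CH:2]=[N+:3](/C)[O-:6].C[C:8](C)=[CH:7]C(F)F`

Start with the two partners as drawn. C2 carries an ethyl group and one hydrogen, and it is double-bonded to N3. N3 carries a methyl group and the oxygen O6, with a formal positive charge on N3 and a formal negative charge on O6. On the alkene, C8 carries two methyl groups, and C7 carries one hydrogen and the difluoromethyl group.

Written out, the step is `CC/[CH:2]=[N+:3](/C)[O-:6].C[C:8](C)=[CH:7]C(F)F>>CC[C@H:2]1[N:3](C)[O:6][C@@H:7](C(F)F)[C:8]1(C)C`.

The step drawn here, read from left to right, is a 1,3-dipolar cycloaddition of a nitrone to an alkene.

Two bonds form: C2-C8 and O6-C7. C2-N3 drops to a single bond, and so does C8-C7. The product is a five-membered ring running C2, N3, O6, C7, C8, with the ethyl group on C2, the methyl group on N3, the difluoromethyl group on C7 and both methyl groups still on C8. The formal charges on N3 and O6 are gone. At the transition state the reacting atoms form a ring of five atoms, and this saddle point is the exo one, with difluoromethyl as the reference group.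

For anyone planning this reaction, two things are open. How high is the saddle point? And when somebody quotes a barrier for it, how far does that figure move if the same geometries are priced by a different method?

A barrier figure needs its terms attached. The setting, unless another is named: electronic energy, ωB97M-V/def2-TZVP//B3LYP-D3(BJ)/def2-SVP, the gas phase, with a barrier measured from the separated molecules. Counted that way, the climb comes out as a barrier of 18.2 kcal/mol above the separated molecules, in electronic energy at ωB97M-V/def2-TZVP//B3LYP-D3(BJ)/def2-SVP in the gas phase.

Now hold the geometries still and swap only the method used to price them. One set of structures, the saddle point and the minima on both sides as optimised at B3LYP-D3(BJ)/def2-SVP, gives a barrier in electronic energy above the separated molecules in the gas phase of 11.2 kcal/mol at B3LYP-D3(BJ)/def2-SVP, 16.5 kcal/mol at M06-2X/6-311+G(d,p), 13.0 kcal/mol at M06-2X/6-31G(d), 10.5 kcal/mol at PBE0-D3(BJ)/def2-SVP and 18.2 kcal/mol at ωB97M-V/def2-TZVP.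

Each of these can also be read against the method that produced the geometries. On that reading, in electronic energy in the gas phase, the change from B3LYP-D3(BJ)/def2-SVP to M06-2X/6-311+G(d,p)//B3LYP-D3(BJ)/def2-SVP raises the barrier, counted from the separated molecules, by 5.3 kcal/mol. Likewise, in electronic energy in the gas phase, the change from B3LYP-D3(BJ)/def2-SVP to M06-2X/6-31G(d)//B3LYP-D3(BJ)/def2-SVP raises the barrier, counted from the separated molecules, by 1.8 kcal/mol. For the remaining method, in electronic energy in the gas phase, the change from B3LYP-D3(BJ)/def2-SVP to PBE0-D3(BJ)/def2-SVP//B3LYP-D3(BJ)/def2-SVP moves the barrier, counted from the separated molecules, by 0.7 kcal/mol: the two values count as about the same.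

That leaves the far end of the path, the ring `CC[C@H]1N(C)O[C@@H](C(F)F)C1(C)C`.

The step has a -15.8 kcal/mol reaction energy between the minima at the two ends of the path, in electronic energy at B3LYP-D3(BJ)/def2-SVP in the gas phase.

The same step shows a -21.4 kcal/mol reaction energy between the minima at the two ends of the path, in electronic energy at ωB97M-V/def2-TZVP//B3LYP-D3(BJ)/def2-SVP in the gas phase.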